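Read from left to right, `[CH:2]#[N+:8][CH2-:3].C[C:6](C(F)(F)F)=[CH2:7]>>C[C@:6]1(C(F)(F)F)[CH:2]=[N:8][CH2:3][CH2:7]1` asks for two new bonds, C2-C6 and C3-C7. As drawn, from left to right, this step is a 1,3-dipolar cycloaddition of a nitrile ylide to an alkene.

What is the nitrile ylide here? `[CH:2]#[N+:8][CH2-:3]` is a chain of three heavy atoms with N8 in the middle. C2 carries one hydrogen and a triple bond to N8. N8 carries the formal positive charge and a single bond to C3. C3 is a methylene end with the formal negative charge. Neither carbon bears any substituent beyond its hydrogens.

What is the alkene? In `[CH2:7]=[C:6](C)C(F)(F)F` the double bond lies between C6 and C7. C7 is a methylene end with two hydrogens. C6 is the substituted end: it bears a methyl group and a trifluoromethyl group, and it has no hydrogen.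

Which ends meet? The labels pair them. C2-C6 joins the ylide carbon with one hydrogen to the alkene carbon with the two groups. C3-C7 joins the two methylene ends.

What happens to the bonds already there? C6-C7 drops to a single bond. The triple bond of the ylide appears in the product as a carbon-nitrogen double bond. Nothing breaks apart: each atom stays joined to the neighbours it had in its own molecule.

What is new in the product? `C[C@:6]1(C(F)(F)F)[CH:2]=[N:8][CH2:3][CH2:7]1` is a neutral five-membered ring of C6, C2, N8, C3 and C7, and the formal charges are gone. C6 now has four carbon neighbours and is drawn with one configuration. C2 keeps its hydrogen and holds the double bond to N8 inside the ring.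

Both barriers count from the separated molecules, at B3LYP-D3(BJ)/def2-SVP in the gas phase, with geometries and harmonic frequencies of that level; in this class two molecules meet at the saddle point. Vibrations keep half a quantum each even at absolute zero: the zero-point energy; its change on the way to the saddle point goes into the barrier. This reaction's barrier: 2.5 kcal/mol in electronic energy, 3.8 kcal/mol with zero-point energy; the correction is +1.3 kcal/mol. 104 reactions of the class are counted: their median correction is +1.4 kcal/mol, and four of five run from +1.0 kcal/mol to +1.6 kcal/mol. Adding 1.4 kcal/mol to the electronic barrier of each of these reactions gave the one with zero-point energy to within 0.4 kcal/mol in at least four cases in five: the margin to keep. 2.5 kcal/mol plus 1.4 kcal/mol makes 3.9 kcal/mol; computed: 3.8 kcal/mol; the gap, 0.1 kcal/mol, lies inside the margin.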